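`CCO/[CH:6]=[CH:5]/[CH2:8][S:4][C:1]#[N:2]`

An ethoxy group sits on C6, one end of the C5-C6 double bond. C5 in turn is joined to the methylene carbon C8, and C8 carries the sulfur S4 of a thiocyanate group, in which S4 is joined to C1 and C1 is tied to N2 by a triple bond. What does the step do to these atoms? The reaction as drawn is `CCO/[CH:6]=[CH:5]/[CH2:8][S:4][C:1]#[N:2]>>CCO[C@@H:6]([CH:5]=[CH2:8])[N:2]=[C:1]=[S:4]`.

As drawn, from left to right, this step is a [3,3]-sigmatropic rearrangement of an allylic cyanate or thiocyanate to an isocyanate or isothiocyanate.

One bond forms and one breaks: N2-C6 forms and S4-C8 breaks. In the same step C5-C6 drops to a single bond and C1-N2 drops to a double bond, while C8-C5 and C1-S4 each rise to a double bond. The reacting atoms form a ring of six atoms at the transition state.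

How high should the climb be? The forecaster reasoned that bond breaking would run ahead of bond making. It reasoned that the allyl part would then carry partial positive charge and the thiocyanate part partial negative charge. It expected the ethoxy oxygen to donate a lone pair into the charge at C6 and so to stabilize the transition state. The forecaster thought the thiocyanate part would also help as a good leaving group.

And where should the step end? The forecaster reasoned that an isothiocyanate should be more stable than a thiocyanate. It expected the reactant to draw support from conjugation of the ethoxy oxygen with its more substituted alkene. The product would have only a terminal vinyl group. The forecaster thought that lone-pair interactions at the carbon bearing oxygen and nitrogen would recover part of that loss. On balance it expected the product to lie below the reactant.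

What does the calculation say on the climb? What follows is electronic energy at ωB97M-V/def2-TZVP on geometries from B3LYP-D3(BJ)/def2-SVP in the gas phase, with each barrier counted from the reactant at its lowest located minimum, wherever nothing else is named. The saddle point stands at a barrier of 19.6 kcal/mol at ωB97M-V/def2-TZVP//B3LYP-D3(BJ)/def2-SVP in the gas phase, in electronic energy, above the reactant at its lowest located minimum.

The blind forecast of 22.0 kcal/mol for the barrier in electronic energy above the reactant at its lowest located minimum at ωB97M-V/def2-TZVP//B3LYP-D3(BJ)/def2-SVP in the gas phase proved 2.4 kcal/mol too high.

Does that figure depend on the method applied to the same structures? The barrier in electronic energy above the reactant at its lowest located minimum in the gas phase, always with the saddle point and the minima on both sides as optimised at B3LYP-D3(BJ)/def2-SVP, comes to 11.7 kcal/mol at B3LYP-D3(BJ)/def2-SVP, 18.5 kcal/mol at M06-2X/6-311+G(d,p), 19.5 kcal/mol at ωB97X-D/def2-TZVP and 19.6 kcal/mol at ωB97M-V/def2-TZVP. Each of two of these methods can be set against the method of the geometry. With B3LYP-D3(BJ)/def2-SVP as the reference, M06-2X/6-311+G(d,p)//B3LYP-D3(BJ)/def2-SVP gives a barrier, counted from the reactant at its lowest located minimum, that is 6.8 kcal/mol higher, in electronic energy in the gas phase. Likewise, with B3LYP-D3(BJ)/def2-SVP as the reference, ωB97X-D/def2-TZVP//B3LYP-D3(BJ)/def2-SVP gives a barrier, counted from the reactant at its lowest located minimum, that is 7.8 kcal/mol higher, in electronic energy in the gas phase.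

And with a surrounding continuum? At B3LYP-D3(BJ)/def2-SVP, in electronic energy, a conductor-like polarizable continuum model of toluene in place of the gas phase moves the barrier, counted from the reactant at its lowest located minimum, by 0.5 kcal/mol: the two values count as about the same. Next, at B3LYP-D3(BJ)/def2-SVP, in electronic energy, the SMD (solvation model based on density) continuum model of toluene in place of the gas phase lowers the barrier, counted from the reactant at its lowest located minimum, by 1.6 kcal/mol. Last, at B3LYP-D3(BJ)/def2-SVP, in electronic energy, the SMD (solvation model based on density) continuum model of acetonitrile in place of the gas phase lowers the barrier, counted from the reactant at its lowest located minimum, by 2.3 kcal/mol.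

Where does the step lead? The step has a reaction energy of -7.4 kcal/mol at B3LYP-D3(BJ)/def2-SVP in the gas phase, in electronic energy, between the minima at the two ends of the path. It also has a reaction energy of -2.0 kcal/mol at ωB97M-V/def2-TZVP//B3LYP-D3(BJ)/def2-SVP in the gas phase, in electronic energy, between the minima at the two ends of the path. It further has a reaction energy of -1.0 kcal/mol at ωB97M-V/def2-TZVP//B3LYP-D3(BJ)/def2-SVP in the gas phase, in electronic energy, between the reactant and the product, each at its lowest located minimum. For the balance of the two ends, the blind forecast of -6.0 kcal/mol for the reaction energy in electronic energy between the reactant and the product, each at its lowest located minimum at ωB97M-V/def2-TZVP//B3LYP-D3(BJ)/def2-SVP in the gas phase proved 5.0 kcal/mol too low.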